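Bonds to be made and broken, labels on the atoms: `C[C@H:1]1[CH:2]=[C:7](c2ccccc2)[CH2:6][O:3][C:8]1=O>>C/[CH:1]=[CH:2]\[C:7](c1ccccc1)=[CH2:6].O=[C:8]=[O:3]`. As drawn, from left to right, this step is a retro-hetero-Diels-Alder loss of carbon dioxide from a 3,6-dihydro-2-pyranone to a diene. C1-C8 and C6-O3 break, and no bond forms between atoms that start apart. The reactant is one six-membered ring: C1, C2, C7, C6, O3 and C8 in that order, closing back on C1. C8 is the carbonyl carbon of the ring's ester group, bonded to the unlabelled carbonyl oxygen, to O3 and to C1. C1 carries a methyl group and one hydrogen and is the drawn stereocentre. C2 carries one hydrogen and has a double bond to C7, and C7 carries the phenyl group. C6 is a methylene group between C7 and O3. C8 leaves with both oxygens as carbon dioxide, where O3-C8 rises to a double bond. On the carbon side C2-C7 drops to a single bond, while C1-C2 rises to a double bond and C7-C6 rises to a double bond. In the diene C6 is the methylene end, and the C1-C2 double bond is drawn cis, with the methyl group and C7 on the same side. The structures are the gas-phase ones throughout, and a solvent model is laid on them in single-point calculations; the zero of every barrier is the reactant at its lowest located minimum; every barrier here is an electronic energy at B3LYP-D3(BJ)/def2-SVP. For this step the calculation gives a barrier of 46.5 kcal/mol in the gas phase and of 45.0 kcal/mol in a conductor-like polarizable continuum model of acetonitrile; that makes a shift of -1.5 kcal/mol. Among the steps counted for the class, 493 in all, the shifts centre on a median of -2.4 kcal/mol, with eight of ten inside -4.2 kcal/mol to -0.8 kcal/mol; this step belongs to those counted and lies within that span. Should a further step of the class come up, the class's rule gives that step's barrier in the conductor-like model of acetonitrile as the one in the gas phase less 2.4 kcal/mol; the margin on that is 1.8 kcal/mol, the span's greatest distance from the median; the margin takes up the spread of the shift: how near a continuum model comes to a real solvent is another matter; with 1.8 kcal/mol of margin on 2.4 kcal/mol, eight cases of ten share the sign of the shift, while its size runs from -4.2 kcal/mol to -0.8 kcal/mol. With this step's own numbers the rule reads 46.5 kcal/mol less 2.4 kcal/mol, or 44.1 kcal/mol, beside 45.0 kcal/mol computed in the conductor-like model of acetonitrile, a distance of 0.9 kcal/mol, inside the margin; had nothing been taken off, 1.5 kcal/mol would lie between the two.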